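In `C/N=[C:3](\C)[N+:6]([NH-:8])=[C:2](C)C>>C/N=[C:3](\C)[NH:8][N:6]=[C:2](C)C` the bond to be made is N8-C3 and the bond to be broken is C3-N6. By its class are meant the steps of two public data sets, computed anew, that share its pattern of bonds formed, broken and changed in order between the same elements.

What is the reactant? It is an open chain with no ring, and it carries two opposite formal charges on neighbouring nitrogen atoms. N6 bears the positive charge and is bonded to three atoms: C3, N8 and C2. N8 bears the negative charge and one hydrogen, and N6 is its one heavy neighbour.

What sits at the two carbon atoms on N6? C2 is double-bonded to N6 and bears two methyl groups. C3 is single-bonded to N6, bears one methyl group and is double-bonded to another nitrogen atom. That nitrogen atom carries a methyl group of its own and stands outside the reacting atoms, so it has no label.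

Which atom changes its partner? N6 and N8 are joined by a single bond on both sides of the arrow, so C3 passes from one end of this nitrogen-nitrogen link to the other. It takes its methyl group and its double-bonded nitrogen atom with it. Reactant and product are isomers, and one bond forms while one breaks.

What is new in the product? The new bond is N8-C3. N8 now bears C3, N6 and its hydrogen, with no formal charge. N6 now has two neighbours, N8 and C2, and it too has no formal charge. The product, like the reactant, is an open chain.

Counted from the minimum at the reactant end of the path: electronic energies, gas phase, geometries from B3LYP-D3(BJ)/def2-SVP throughout. This step's barrier reads 29.1 kcal/mol at M06-2X/def2-TZVP and 29.3 kcal/mol at ωB97M-V/def2-TZVP, a move by +0.2 kcal/mol. Among the 59 steps of its class computed alike the median move is -0.1 kcal/mol; between -1.8 kcal/mol and +0.6 kcal/mol lie eight of ten: this step lies inside that span. Between M06-2X/def2-TZVP and ωB97M-V/def2-TZVP the class's median move is small, -0.1 kcal/mol: on a next step of this class computed alike it is the allowance that counts: 1.7 kcal/mol around the barrier at M06-2X/def2-TZVP with the median added, as in eight of ten or more of these steps. For this step too the sum came within the allowance: 29.0 kcal/mol, 0.3 kcal/mol from its barrier at ωB97M-V/def2-TZVP; with nothing added the two barriers lie 0.2 kcal/mol apart; this step is one of the 59 steps counted.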